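Going by `c1cc(/[CH:7]=[CH:3]/[CH2:6][O:1][CH:5]=[CH2:8])ccn1>>c1cc([C@@H:7]([CH2:8][CH:5]=[O:1])[CH:3]=[CH2:6])ccn1`, C8-C7 has to form and O1-C6 has to break. The step drawn here, read from left to right, is a Claisen-type [3,3]-sigmatropic rearrangement of an allyl vinyl or allyl aryl ether, sulfide or amine. The reactant is an ether whose oxygen, O1, carries two different carbon chains. On one side stands the vinyl group, C5 double-bonded to its methylene end C8. On the other side stands the methylene carbon C6, which is joined to C3, and C3 is double-bonded to C7; that double bond is drawn trans. C7 bears one hydrogen and a pyridine ring, attached through the ring carbon opposite the nitrogen. The product is an aldehyde with O1 on C5. C5-O1 rises to a double bond and C8-C5 drops to a single bond, which leaves C8 as a methylene carbon between C5 and C7. C6-C3 rises to a double bond and C3-C7 drops to a single bond, which makes C3 and C6 a new vinyl group with C6 as its methylene end. C7 now has four different partners: hydrogen, the pyridine ring, C8 and C3. It is a stereocentre, and the product is drawn with one configuration at it. All barriers rest on electronic energies from B3LYP-D3(BJ)/def2-SVP; each barrier stands above the reactant at its lowest located minimum; the structures are the gas-phase ones throughout, and a solvent model is laid on them in single-point calculations. For this step the calculation gives a barrier of 28.8 kcal/mol in the gas phase and of 28.1 kcal/mol in a conductor-like polarizable continuum model of toluene: a change of -0.7 kcal/mol. Among the steps counted for the class, 2,229 in all, this change of medium moves the barrier by -0.6 kcal/mol in the median; -1.1 kcal/mol to -0.1 kcal/mol covers eight of ten steps; this step is one of the counted; it lies within that span. If a further step of this class is in question, take 0.6 kcal/mol off its barrier in the gas phase to estimate the one in the conductor-like model of toluene; the margin that goes with the estimate is 0.5 kcal/mol, the farthest that the span runs from its median; the margin tells how well the one medium's barrier can stand in for the other's, nothing on the continuum model's accuracy; at 0.5 kcal/mol the margin is over half of the median's 0.6 kcal/mol: the rule says which way the barrier shifts rather than how far. With this step's own numbers the rule reads 28.8 kcal/mol less 0.6 kcal/mol, or 28.2 kcal/mol, beside 28.1 kcal/mol computed in the conductor-like model of toluene, so that 0.1 kcal/mol lies between the two, inside the margin; without the 0.6 kcal/mol of the rule the gap is 0.7 kcal/mol.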